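`Cl/[CH:9]=[CH:1]/[CH:4]=[CH2:3].N#C/[CH:2]=[CH:8]\C#N`

Let us start with what is on the board. Both dienes have the same four-carbon chain, with a bare methylene end at C3 and one group on the other terminus, C9: `[CH2:3]=[CH:4]/[CH:1]=[CH:9]/Cl` carries a chlorine there, and `[CH2:3]=[CH:4]/[CH:1]=[CH:9]/C` carries a methyl group. The partner `N#C/[CH:2]=[CH:8]\C#N` is common to both members, with a cyano group on C2 and another on C8. Two bonds form, C3-C2 and C9-C8, and a six-membered ring closes. C4-C1 rises to a double bond, while C3-C4, C1-C9 and C2-C8 drop to single bonds. So the one change sits on C9, an atom that gains a bond.

What should that do to the barrier? The forecaster reasoned that the barrier would hang on how readily the diene gives up electron density to this partner. It reasoned that a methyl group on C9 would push density toward the termini of the diene. It argued that a chlorine would pull density away through the bonds by more than its lone pairs would give back. The forecaster expected the methyl member to have the lower barrier, and it guessed a size for the gap between the two members.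

Energies are given in electronic energy at ωB97M-V/def2-TZVP//B3LYP-D3(BJ)/def2-SVP in the gas phase, unless something else is named, and a barrier is counted from the separated molecules. The blind forecast that the methyl member would have the lower barrier holds: the barrier in electronic energy above the separated molecules at ωB97M-V/def2-TZVP//B3LYP-D3(BJ)/def2-SVP in the gas phase for the chloro member, 18.0 kcal/mol, is higher than that for the methyl member, 15.5 kcal/mol. As for the size of that gap, the blind forecast of 2.5 kcal/mol for the gap by which the methyl member would lie below the other, both barriers taken in electronic energy above the separated molecules at ωB97M-V/def2-TZVP//B3LYP-D3(BJ)/def2-SVP in the gas phase, came out exactly right, which counts as a hit. Read from the methyl member to the chloro member, the barrier in electronic energy above the separated molecules at ωB97M-V/def2-TZVP//B3LYP-D3(BJ)/def2-SVP in the gas phase of the chloro member lies 2.5 kcal/mol above that of the methyl member.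

Now we go to the transition states and ask about C9-C8, the new bond at the atom bearing the varied group, with C3-C2 set beside it. C9-C8 at the transition state of the chloro member, 2.32 Å, is longer than C3-C2, 2.17 Å. Turning to the methyl diene, C9-C8 at the transition state of the methyl member, 2.32 Å, is longer than C3-C2, 2.19 Å.

To speak of how far each bond has come, we note that bond orders are Wiberg bond orders in the IAO basis, at B3LYP-D3(BJ)/def2-SVP. Across the two members, the two members are about the same in the C3-C2 distance, the C9-C8 distance, the mean share of their change in bond order that the two forming bonds have made and the synchronicity, all at the transition state. On the position along the path, the transition state is early in both members.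

At the end of the step we reach the product ring, and the reaction energy in electronic energy between the separate, relaxed molecules of the two sides at ωB97M-V/def2-TZVP//B3LYP-D3(BJ)/def2-SVP in the gas phase for the methyl member, -48.3 kcal/mol, is lower than that for the chloro member, -46.4 kcal/mol. We finish by returning to the two barriers, and the barrier in electronic energy above the separated molecules at B3LYP-D3(BJ)/def2-SVP in the gas phase for the chloro member, 12.1 kcal/mol, is higher than that for the methyl member, 10.0 kcal/mol.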